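Question: for the shift of the formyl group in `N[C:9]1([CH:2]=O)[N:8]=[CH:7][CH:6]=[N:4]1` from carbon to nitrogen, what barrier does each level of theory give when the structures stay those of one optimisation?

The bonds change in a ring of three atoms at the saddle point, made up of C9, C2 and N8. With labels the step reads `N[C:9]1([CH:2]=O)[N:8]=[CH:7][CH:6]=[N:4]1>>N[c:9]1[n:8]([CH:2]=O)[cH:7][cH:6][n:4]1`. In the reactant `N[C:9]1([CH:2]=O)[N:8]=[CH:7][CH:6]=[N:4]1`, C9 is a ring carbon with four single bonds: to the amino nitrogen, to the formyl carbon C2, and to the two ring nitrogens N8 and N4. Each of these nitrogens is doubly bonded to its neighbouring carbon, N8 to C7 and N4 to C6, and the C7-C6 link between them is drawn single. The formyl carbon moves to the atom next door. C9-C2 breaks. C2-N8 forms. In the product `N[c:9]1[n:8]([CH:2]=O)[cH:7][cH:6][n:4]1` the formyl group stands on N8, the amino group remains on C9, and the five-membered ring is drawn with delocalised bonds throughout.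

The saddle point and the minima on both sides of it were optimised at B3LYP-D3(BJ)/def2-SVP in the gas phase. Every other level enters as a single point on those structures. Two things are open. How high is the barrier at the level of the optimisation? By how much does it move at each of the other levels?

The convention comes before any energy: what follows is electronic energy at B3LYP-D3(BJ)/def2-SVP in the gas phase wherever nothing else is named, with each barrier counted from the minimum at the reactant end of the path. For the migration of C2 the optimisation level yields an 11.6 kcal/mol barrier in electronic energy above the minimum at the reactant end of the path at B3LYP-D3(BJ)/def2-SVP in the gas phase. The energy change along the whole step is a -38.3 kcal/mol reaction energy in electronic energy between the minima at the two ends of the path at B3LYP-D3(BJ)/def2-SVP in the gas phase.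

The nearest relative in name is the same method with its dispersion term left out. This single point returns an 11.5 kcal/mol barrier in electronic energy above the minimum at the reactant end of the path at B3LYP/def2-SVP//B3LYP-D3(BJ)/def2-SVP in the gas phase. Against the starting value, in electronic energy in the gas phase, the change from B3LYP-D3(BJ)/def2-SVP to B3LYP/def2-SVP//B3LYP-D3(BJ)/def2-SVP moves the barrier, counted from the minimum at the reactant end of the path, by 0.2 kcal/mol, which counts as about the same. The two ends of the path are then separated by a -39.1 kcal/mol reaction energy in electronic energy between the minima at the two ends of the path at B3LYP/def2-SVP//B3LYP-D3(BJ)/def2-SVP in the gas phase.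

Next come the two levels with the triple-zeta basis set. One of them has an 11.5 kcal/mol barrier in electronic energy above the minimum at the reactant end of the path at M06-2X/def2-TZVP//B3LYP-D3(BJ)/def2-SVP in the gas phase. Here, in electronic energy in the gas phase, the change from B3LYP-D3(BJ)/def2-SVP to M06-2X/def2-TZVP//B3LYP-D3(BJ)/def2-SVP moves the barrier, counted from the minimum at the reactant end of the path, by 0.1 kcal/mol, which counts as about the same. Its value for the step as a whole is a -35.6 kcal/mol reaction energy in electronic energy between the minima at the two ends of the path at M06-2X/def2-TZVP//B3LYP-D3(BJ)/def2-SVP in the gas phase.

The remaining level comes out with a 13.7 kcal/mol barrier in electronic energy above the minimum at the reactant end of the path at ωB97M-V/def2-TZVP//B3LYP-D3(BJ)/def2-SVP in the gas phase. For the step as a whole it has a -32.5 kcal/mol reaction energy in electronic energy between the minima at the two ends of the path at ωB97M-V/def2-TZVP//B3LYP-D3(BJ)/def2-SVP in the gas phase. As for the comparison with the optimisation level, in electronic energy in the gas phase, the change from B3LYP-D3(BJ)/def2-SVP to ωB97M-V/def2-TZVP//B3LYP-D3(BJ)/def2-SVP raises the barrier, counted from the minimum at the reactant end of the path, by 2.0 kcal/mol.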